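`CC(C)/[CH:2]=[S+:7]/[O-:9].C[C:6](c1ccco1)=[CH2:8]>>CC(C)[C@H:2]1[S:7][O:9][CH2:8][C@@:6]1(C)c1ccco1`

`CC(C)/[CH:2]=[S+:7]/[O-:9].C[C:6](C1CC1)=[CH2:8]>>CC(C)[C@H:2]1[S:7][O:9][CH2:8][C@@:6]1(C)C1CC1`

Taken from left to right as drawn, the one reaction is a 1,3-dipolar cycloaddition of a sulfine (a thiocarbonyl oxide) to an alkene and so is the other.

The single change between the two: the group on C6 is a 2-furyl ring in the 2-furyl member and a cyclopropyl ring in the cyclopropyl member. On the left-hand side of each reaction stand two molecules. One is the sulfine, where C2 carries an isopropyl group and a hydrogen and is double-bonded to S7; S7 has a formal positive charge and bears O9, which has a formal negative charge. The other is the alkene, a double bond C6-C8 with C8 as a methylene end and C6 holding a methyl group and the changed group. On the right-hand side stands one molecule, with a five-membered ring running C2, S7, O9, C8, C6 and back to C2, and with no formal charges. Two bonds form in both members: C2-C6 and O9-C8. Neither reaction breaks a bond outright, but C2-S7 drops to a single bond, and C6-C8 drops to a single bond. The changed group sits directly on C6, an atom whose bonds change: on an alkene carbon on the left-hand side, on a ring carbon bonded to C2 and C8 on the right-hand side.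

Two reaction energies within 1.0 kcal/mol of each other are too close to call; otherwise the more negative one is named as the lower; for both members the reaction energy is taken between the separate, relaxed molecules of the two sides, right-hand side less left-hand side; only the medium changes; the reaction energies stay electronic and at B3LYP-D3(BJ)/def2-SVP; structures are not part of the comparison: reactants and products are the gas-phase ones in both media.

In the gas phase, -37.4 kcal/mol is computed as the reaction energy of the 2-furyl member, -39.8 kcal/mol as that of the cyclopropyl member: the cyclopropyl member is lower in reaction energy by 2.4 kcal/mol.

In a conductor-like polarizable continuum model of toluene the reaction energy of the 2-furyl member is -35.5 kcal/mol and that of the cyclopropyl member -38.3 kcal/mol; the difference comes to 2.8 kcal/mol, and the lower value belongs to the cyclopropyl member.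

On paper, the cyclopropyl member's reaction forwards and the 2-furyl member's backwards add up to an exchange, whose energy is the cyclopropyl member's reaction energy less the 2-furyl member's.

The step from the gas phase to the conductor-like model of toluene changes the reaction energy of the 2-furyl member by +1.9 kcal/mol and that of the cyclopropyl member by +1.5 kcal/mol: the difference goes from -2.4 kcal/mol to -2.8 kcal/mol, a change of 0.4 kcal/mol.

From 376 reactions of this class 480 pairs were formed and counted: a pair's difference changes by a median of 0.3 kcal/mol, against 1.8 kcal/mol for a reaction energy alone, both as sizes; in eight pairs out of ten the change is 0.5 kcal/mol or less; for the 374 pairs that can be ranked in the gas phase, the ranking in the conductor-like model of toluene is the same in 364, reversed in none and too close to call in 10; this pair is part of that count.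

If a further pair from the class is to be judged, the difference in the conductor-like model of toluene can be put equal to the one in the gas phase, a rule that is off by 0.5 kcal/mol or less eight times out of ten; the ranking is kept in 364 of 374 ranked pairs; the 0.3 kcal/mol of a difference compares with 1.8 kcal/mol for a reaction energy on its own: at least double; the counts compare one setting with the other and give no verdict on the continuum model.

For this pair the rule is off by 0.4 kcal/mol, a miss within the 0.5 kcal/mol that covers eight pairs in ten; the cyclopropyl member stays the lower member, in the gas phase and in the conductor-like model of toluene.

How often such an estimate holds was counted on some computed cases of the class; for further cases it may hold less often.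

A basis as small as def2-SVP describes oxidised sulfur poorly. On the same geometries the more reliable ωB97M-V/def2-TZVP gives gas-phase reaction energies of -29.9 kcal/mol for the 2-furyl member and -31.7 kcal/mol for the cyclopropyl member.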